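The ketene `C[C:7](=[O:3])[CH:8]=[C:4]=[O:6]` has a methyl group on C7. C7 also bears O3 and is bonded to C8, and C8 is bonded to the ketene carbon C4, which bears O6. Its partner is the ketone `C[C:1](CC(F)(F)F)=[O:2]`, where the carbonyl carbon C1 bears a methyl group and a methylene group carrying the trifluoromethyl group. Two new bonds, O3-C1 and C4-O2, close a ring.

The second member has an isopropoxy group on C7 in place of the methyl group: `CC(C)O[C:7](=[O:3])[CH:8]=[C:4]=[O:6]`. C7 gains no new bond of its own, and it stands next to O3, which does.

What should that one change do? The forecaster reasoned that the methyl group would leave C7 a ketone carbonyl that pulls strongly on the ketene. It reasoned that C4 would stay highly electrophilic toward O2. The forecaster argued that the alkoxy lone pair of the isopropoxy group would compete with the ketene for the carbonyl and weaken that pull. The forecaster judged that O3 would be a poorer partner for C1 in the ester. The forecaster assumed that extended conjugation would stabilize the isopropoxy ketene and make its distortion dearer. The forecaster concluded that the methyl member would have the lower barrier by a clear gap.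

Now the barriers. Unless something else is named, an energy here is an electronic energy at ωB97M-V/def2-TZVP on geometries from B3LYP-D3(BJ)/def2-SVP in the gas phase, and a barrier is counted from the separated molecules. The blind forecast that the methyl member would have the lower barrier holds: the barrier in electronic energy above the separated molecules at ωB97M-V/def2-TZVP//B3LYP-D3(BJ)/def2-SVP in the gas phase for the isopropoxy member, 5.7 kcal/mol, is higher than that for the methyl member, 3.2 kcal/mol. On the size of the gap, the blind forecast of 2.5 kcal/mol for the gap by which the methyl member would lie below the other, both barriers taken in electronic energy above the separated molecules at ωB97M-V/def2-TZVP//B3LYP-D3(BJ)/def2-SVP in the gas phase, came out exactly right, which counts as a hit.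

The barrier in electronic energy above the separated molecules at ωB97M-V/def2-TZVP//B3LYP-D3(BJ)/def2-SVP in the gas phase of the isopropoxy member lies 2.5 kcal/mol above that of the methyl member.

What do the two transition states look like? The group on C7 stands next to O3. The bond to ask about next is O3-C1. O3-C1 at the transition state of the isopropoxy member, 2.10 Å, is shorter than that bond at the transition state of the methyl member, 2.22 Å. By bond order is meant the Wiberg bond order in the IAO basis, at B3LYP-D3(BJ)/def2-SVP. Measured that way, the share of its change in bond order that O3-C1 has made at the transition state of the methyl member, 16%, is smaller than that at the transition state of the isopropoxy member, 24%.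

Then comes C4-O2, where the ketene carbon meets the ketone oxygen. C4 stands two bonds from C7. For this bond, C4-O2 at the transition state of the methyl member, 1.99 Å, is longer than that bond at the transition state of the isopropoxy member, 1.84 Å. Along the same measure, the share of its change in bond order that C4-O2 has made at the transition state of the methyl member, 27%, is smaller than that at the transition state of the isopropoxy member, 40%.

How do the two distances stand within each member? O3-C1 at the transition state of the methyl member, 2.22 Å, is longer than C4-O2, 1.99 Å, and O3-C1 at the transition state of the isopropoxy member, 2.10 Å, is longer than C4-O2, 1.84 Å. As for position on the path, the transition state is early in both members.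

Where does each reaction end? The reaction energy in electronic energy between the separate, relaxed molecules of the two sides at ωB97M-V/def2-TZVP//B3LYP-D3(BJ)/def2-SVP in the gas phase for the methyl member, -29.7 kcal/mol, is lower than that for the isopropoxy member, -16.3 kcal/mol.

A second pair of barriers remains. The barrier in electronic energy above the separated molecules at B3LYP-D3(BJ)/def2-SVP in the gas phase for the isopropoxy member, 0.0 kcal/mol, is higher than that for the methyl member, -2.9 kcal/mol.

Which C4-O2 distance at the transition state goes with which barrier?

In this pair the lower barrier in electronic energy above the separated molecules at ωB97M-V/def2-TZVP//B3LYP-D3(BJ)/def2-SVP in the gas phase goes with the longer C4-O2 distance at the transition state.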